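Student: When the nitrone and propyne close up to the ring, where on the way does the top of the hill lie, and how do the two new bonds stand there?

Tutor: Start with what the drawings show. The first partner is `C=CC[N+:1](=[CH2:8])[O-:5]`. Its nitrogen N1 carries a formal positive charge and three neighbours: an allyl group, the methylene carbon C8 through a double bond, and the oxygen O5, which carries the formal negative charge. C8 bears only hydrogens. The second partner is `C[C:2]#[CH:9]`, an alkyne with a methyl group on C2 and a single hydrogen on C9. The product is `C=CC[N:1]1[CH2:8][CH:9]=[C:2](C)[O:5]1`, a ring of five members in which the allyl group still stands on nitrogen and the methyl group still stands on C2, now next to oxygen.

Compare the two sides and the list of changes writes itself. C8-C9 forms, and O5-C2 forms. C8-N1 drops to a single bond. The triple bond of the alkyne ends as a double bond within the product ring. The formal charges on N1 and O5 are gone in the product. The reacting atoms N1, C8, C9, C2 and O5 form a ring of five atoms at the transition state. The double bond of the allyl group takes no part.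

That leaves open questions. Does the path pass through any intermediate? Where along the bond changes does the transition state come? How long are the two new bonds there, and how high is the energy?

Two conventions are needed to go on. For the bonds, by bond order is meant the Wiberg bond order in the IAO basis. For the energies, barriers are counted from the complex of the two partners; unless something else is named they are given in electronic energy, in the gas phase, at B3LYP-D3(BJ)/def2-SVP.

On the matter of an intermediate, the path runs in one stage. Now walk along it from the reactant end and stop at the top, with your eye on the two gaps between the partners, one at the methylene carbon and one at the oxygen. The calculation finds that at 38% of the stretch of the path in which the bonds change the electronic energy at B3LYP-D3(BJ)/def2-SVP in the gas phase is 14.6 kcal/mol above the complex of the two partners, with C8-C9 at 2.18 Å (bond order 0.35), O5-C2 at 2.19 Å (0.27). This is the saddle point, and judged by how far the bond changes have come, the transition state is early.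

How does each new bond go on from there? As computed, C8-C9 reaches half of its change at 48% of the stretch of the path in which the bonds change, and O5-C2 reaches half of its change at 58% of that stretch.

You asked about the height of the hill. Along this path the climb comes out as a barrier of 14.6 kcal/mol in electronic energy above the complex of the two partners at B3LYP-D3(BJ)/def2-SVP in the gas phase. Single-point energies on the same geometries yield a barrier of 17.0 kcal/mol in electronic energy above the complex of the two partners at ωB97M-V/def2-TZVP//B3LYP-D3(BJ)/def2-SVP in the gas phase.

What remains is the product end, where the ring is closed and the thing to look at is the same pair of contacts once more: at 100% of the stretch of the path in which the bonds change the electronic energy at B3LYP-D3(BJ)/def2-SVP in the gas phase is 38.7 kcal/mol below the complex of the two partners, with C8-C9 at 1.54 Å (bond order 0.99), O5-C2 at 1.46 Å (0.96).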